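A: How high is the barrier in this copper step?

B: Begin at the drawing: `Oc1cc(Cl)c(O)c(COCc2cc([OH:5])c[c:4]([Br:6])c2O)c1.[Cu:7]<-1([N:3]2CCCC2=[O:1])<-[NH](C)CC[NH:2]1C>>[Cu:7]<-1([c:4]2c(c(COCc3cc(cc(Cl)c3O)O)cc([OH:5])c2)O)([N:3]2CCCC2=[O:1])(<-[NH:2](CC[NH]1C)C)[Br:6]`.

A: What sits on Cu7?

B: The ligands of Cu7 at the start include dimethylethylenediamine and a deprotonated pyrrolidinone. N3 is the ring nitrogen of that lactam, O1 is the carbonyl oxygen on the ring carbon beside it, and H2 is the hydrogen on one nitrogen of the diamine.

A: And the other partner?

B: It is an aryl bromide, with Br6 on C4, a hydroxyl on the adjacent ring carbon and H5 on another hydroxyl of that ring. A benzylic ether ties this ring to a chlorinated hydroquinone. At the start the two drawn molecules make up a single complex. The aryl halide is not yet bound to Cu7 at the start, and its approach is part of the climb.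

A: What happens at C4?

B: The change drawn is an oxidative addition of an aryl halide to a neutral copper complex. By the drawing, Cu7-C4 and Cu7-Br6 form while C4-Br6 breaks. This is a single step of the cycle, from a complex treated as formed. The complex was taken as a singlet throughout. Both geometries and energies stem from a neural network potential, OrbMol v2.

A: What did the forecast say?

B: The forecaster had the structures, the type of step, the method and a remark on the start, but no number. The forecaster judged the amidate nitrogen the main driver, pushing charge onto Cu7 and lifting the filled metal orbitals enough to feed the antibonding orbital of C4-Br6. It still reasoned that copper was a reluctant partner and that the crowded product held a contracted metal shell lying high in energy. It expected little help from the arene, whose hydroxyls donated electron density and made the ring a poorer acceptor. It reasoned that the hydroxyl beside C4 could hydrogen-bond to the amidate oxygen or to departing Br6 and give some relief, but that such contacts probably deepened the starting minimum as well. It noted that a gas-phase treatment offered the polarised top of the barrier no outside stabilisation. From all this the forecaster expected a high barrier and a clearly uphill step, with a late top at which Cu7-C4 was almost formed and C4-Br6 was stretched well beyond its normal length.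

A: What did the calculation find?

B: OrbMol v2 aims to copy ωB97M-V/def2-TZVPD; a small network trained at this level on similar steps corrected the electronic energies. Zero-point energy is left out of the electronic energies. Numbers mean gas-phase electronic energy, counted from the first minimum, save where noted. The step needs a climb of 23.5 kcal/mol in electronic energy to the saddle point. The barrier counts from a single arrangement and conformer of the partners, and a lower one is not ruled out. On the barrier in electronic energy the forecaster named 30.0 kcal/mol, which is 6.5 kcal/mol too high. The step ends 16.1 kcal/mol above its start in electronic energy. For the end minus the start in electronic energy the forecast was 14.0 kcal/mol, 2.1 kcal/mol too low. Thermal terms were taken from the uncorrected potential. The step then faces an activation barrier of 22.0 kcal/mol in free energy (298 K, one atmosphere, Grimme's treatment of low modes). In free energy at 298 K, the end minus the start is 13.5 kcal/mol.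

A: What do the bonds at Cu7 and C4 look like along the way?

B: C4-Br6 runs from 1.90 Å through 2.40 Å at the top of the barrier to 2.93 Å. The guess for C4-Br6 at the saddle point, 2.25 Å, ended up 0.15 Å too short. Cu7-C4 goes from 1.96 Å at the top of the barrier to 1.89 Å in the final form. On Cu7-C4 in the transition structure the forecaster offered 1.97 Å, which is 0.01 Å too long. At the top of the barrier Cu7-Br6 is 2.31 Å, in the final form 2.32 Å. At the top of the barrier Cu7-N3 is 2.00 Å, in the final form 1.90 Å. The angle C4-Cu7-Br6 passes from 68° at the top of the barrier to 87° in the final form. The angle N3-Cu7-C4 passes from 93° at the top of the barrier to 83° in the final form.

A: And the contacts around O1?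

B: The distance H5···O1 is 1.7 Å in the starting form, 2.2 Å at the top of the barrier and 4.2 Å in the final form. The distance H2···O1 runs from 2.3 Å through 2.0 Å at the top of the barrier to 1.9 Å. One nitrogen of the chelating ligand is held only loosely by copper once this step has ended.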